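The forecaster could see the structures and the bonds that change, and it could see no energy and no length from the calculation. The reaction as drawn is `Cl[C:9]1=[CH:4]C[CH:2]=[CH:3]1.Fc1cc(F)cc([CH:5]=[O:8])c1>>Fc1cc(F)cc([C@H:5]2[C@@H:2]3C[C@@H:4]([C:9](Cl)=[CH:3]3)[O:8]2)c1`. The step drawn here, read from left to right, is a hetero-Diels-Alder reaction of a diene with a heterodienophile. Partner A is `Cl[C:9]1=[CH:4]C[CH:2]=[CH:3]1`, which bears C2, C3, C4 and C9, and partner B is `[O:8]=[CH:5]c1cc(F)cc(F)c1`, which bears C5 and O8.

The ring of partner A has five atoms: C2, C3, C9, C4 and a methylene carbon between C4 and C2. Chlorine sits on C9, and the double bonds of the ring are C2-C3 and C4-C9. In partner B the aldehyde carbon C5 is joined to a benzene ring that bears two fluorines. In the product C5 is bonded to C2 and O8 is bonded to C4, so two bonds form: C2-C5 and C4-O8. C5-O8 drops to a single bond, C2-C3 and C9-C4 drop to single bonds, and C3-C9 rises to a double bond. The methylene carbon stays as a one-carbon bridge, and the chlorine stays on C9.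

The forecaster reasoned that the chlorine on C9 would leave C4 somewhat electron-poor, which is probably mistaken, since the chlorine is a weak π donor towards C4. It reasoned that the carbonyl carbon would be the electrophilic end and that the natural polarization would pair C2 with C5, taking C2 for the more nucleophilic end of the diene, though that end is probably C4. The forecaster expected the two fluorines to make C5 still more electrophilic. That should favour an asynchronous, charge-separated transition state, with C2-C5 well advanced and C4-O8 lagging behind. C4-O8 should therefore be noticeably longer than C2-C5. The forecaster expected the lost translational and rotational freedom to weigh on the free-energy barrier. It reasoned that the barrier should stand above that of an all-carbon cycloaddition with an activated dienophile. The forecaster judged that the transition state would be central, because it expected a modestly exothermic step with considerable geometric reorganization.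

The energies need a common footing: unless something else is named, an energy here is a free energy (low modes after Grimme, 1 atm) at ωB97M-V/def2-TZVP on geometries from B3LYP-D3(BJ)/def2-SVP in the gas phase and a barrier is counted from the separated molecules. How close are the frontier orbitals of the two partners? Partner A has the HOMO of partner A at -6.2 eV at B3LYP-D3(BJ)/def2-SVP and the LUMO of partner A at -0.9 eV at B3LYP-D3(BJ)/def2-SVP. Partner B has the HOMO of partner B at -7.5 eV at B3LYP-D3(BJ)/def2-SVP and the LUMO of partner B at -2.4 eV at B3LYP-D3(BJ)/def2-SVP. The gap from the HOMO of partner A to the LUMO of partner B at B3LYP-D3(BJ)/def2-SVP, 3.8 eV, is smaller than the gap from the HOMO of partner B to the LUMO of partner A at B3LYP-D3(BJ)/def2-SVP, 6.6 eV.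

What does it cost to bend the two molecules into the shape of the saddle point? The electronic distortion energy of partner B at B3LYP-D3(BJ)/def2-SVP in the gas phase, 13.9 kcal/mol, is smaller than that of partner A, 24.9 kcal/mol. The 24.9 kcal/mol of electronic energy to distort partner A, the 13.9 kcal/mol of electronic energy to distort partner B and the electronic interaction energy of -22.7 kcal/mol between them add up to the barrier of 16.1 kcal/mol in electronic energy above the separated molecules at B3LYP-D3(BJ)/def2-SVP in the gas phase. For the climb from the separated molecules, the calculation arrives at a barrier that comes to 35.8 kcal/mol above the separated molecules, in free energy (low modes after Grimme, 1 atm) at ωB97M-V/def2-TZVP//B3LYP-D3(BJ)/def2-SVP in the gas phase. The blind forecast of 30.0 kcal/mol for the barrier in free energy (low modes after Grimme, 1 atm) above the separated molecules at ωB97M-V/def2-TZVP//B3LYP-D3(BJ)/def2-SVP in the gas phase came out 5.8 kcal/mol too low. Across the whole step stands a reaction energy of 8.0 kcal/mol between the separate, relaxed molecules of the two sides, in free energy (low modes after Grimme, 1 atm) at ωB97M-V/def2-TZVP//B3LYP-D3(BJ)/def2-SVP in the gas phase.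

The transition state on this path is endo, and the reacting atoms form a ring of six atoms. How long is the new carbon-carbon contact there? The optimised structure has C2-C5 measuring 2.04 Å at the transition state. The forecast of 2.10 Å for C2-C5 came out 0.06 Å too long, which counts as a hit. The carbon-oxygen contact comes next, with C4-O8 measuring 1.94 Å. The forecast of 2.40 Å for C4-O8 came out 0.46 Å too long. The two new bonds end up as C2-C5 measuring 1.58 Å at the product end of the path and C4-O8 measuring 1.45 Å.

Charges are IAO charges and bond orders are Wiberg bond orders in the IAO basis, at B3LYP-D3(BJ)/def2-SVP. Between the two molecules, partner A has given up 0.26 e of charge at the transition state, and partner B has taken up 0.26 e of charge at the transition state. How far have the bonds come at the saddle point? The two new bonds show C2-C5 with a bond order of 0.47 at the transition state and C4-O8 with a bond order of 0.42. The ring of partner A shows C3-C9 with a bond order of 1.45, C2-C3 with a bond order of 1.33 and C9-C4 with a bond order of 1.32. The old carbonyl bond stands as C5-O8 with a bond order of 1.36. C2-C5 stands at 51% of its change in bond order, and C4-O8 stands at 46% of its change in bond order. Along the path the bonds change in one stage, and along the path C2-C5 and C4-O8 change together. At the transition state, C2-C5 and C4-O8 are about equally far along, and the structure has a synchronicity of 0.95 at the transition state. The two forming bonds have made 48% of their change in bond order on average at the transition state. The blind forecast that the transition state would be central holds: this is a central transition state.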